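Start with what is drawn, and look at which groups sit on the reacting atoms: `C/[CH:10]=[CH:1]\CC#N.CC(C)[C:9](=[O:5])[O:4][OH:6]>>C[C@H:10]1[C@@H:1](CC#N)[O:6]1.CC(C)[C:9]([OH:5])=[O:4]`. On the left you have two carbons sharing a double bond: C10 carries a methyl group, and C1 carries a methylene that leads on to the cyano group. In the partner, C9 carries an isopropyl group and the doubly bound O5, and it is linked through O4 to O6, the outer oxygen, which holds H6.

What has to change? O6 ends up joined to both alkene carbons, so C10-O6 and C1-O6 form while C10-C1 drops to a single bond. The product `C[C@@H:10]1[O:6][C@@H:1]1CC#N` carries a three-membered ring of two carbons and one oxygen. O6-O4 breaks and O6-H6 breaks, H6-O5 forms, O4-C9 rises to a double bond and C9-O5 drops to a single bond, and that leaves `CC(C)C(=O)O`.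

The step drawn here, read from left to right, is an epoxidation of an alkene by a peracid (the Prilezhaev reaction).

The saddle point and the minima on both sides were optimised at B3LYP-D3(BJ)/def2-SVP, and every other level you meet here is a single point on those structures. Two questions are open. How high is the barrier at each level? And how far does each level stand from the geometry's own?

Unless something else is named, an energy here is an electronic energy at B3LYP-D3(BJ)/def2-SVP in the gas phase and a barrier is counted from the separated molecules. So how high is the saddle point? The calculation finds a barrier that comes to 11.8 kcal/mol above the separated molecules, in electronic energy at B3LYP-D3(BJ)/def2-SVP in the gas phase. For the step as a whole, you have a reaction energy that comes to -50.0 kcal/mol between the separate, relaxed molecules of the two sides, in electronic energy at B3LYP-D3(BJ)/def2-SVP in the gas phase.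

What happens if you change the basis set alone and take B3LYP-D3(BJ)/6-31G(d)? Here you meet a barrier that comes to 10.5 kcal/mol above the separated molecules, in electronic energy at B3LYP-D3(BJ)/6-31G(d)//B3LYP-D3(BJ)/def2-SVP in the gas phase. Beside it stands a reaction energy that comes to -47.9 kcal/mol between the separate, relaxed molecules of the two sides, in electronic energy at B3LYP-D3(BJ)/6-31G(d)//B3LYP-D3(BJ)/def2-SVP in the gas phase. With B3LYP-D3(BJ)/def2-SVP as the reference, B3LYP-D3(BJ)/6-31G(d)//B3LYP-D3(BJ)/def2-SVP gives a barrier, counted from the separated molecules, that is 1.3 kcal/mol lower, in electronic energy in the gas phase.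

And B3LYP/def2-SVP? This one brings a barrier that comes to 17.0 kcal/mol above the separated molecules, in electronic energy at B3LYP/def2-SVP//B3LYP-D3(BJ)/def2-SVP in the gas phase. The step as a whole comes with a reaction energy that comes to -49.9 kcal/mol between the separate, relaxed molecules of the two sides, in electronic energy at B3LYP/def2-SVP//B3LYP-D3(BJ)/def2-SVP in the gas phase. With B3LYP-D3(BJ)/def2-SVP as the reference, B3LYP/def2-SVP//B3LYP-D3(BJ)/def2-SVP gives a barrier, counted from the separated molecules, that is 5.2 kcal/mol higher, in electronic energy in the gas phase.

Now its partner on the other basis set, B3LYP/6-31G(d). For the saddle point you get a barrier that comes to 15.7 kcal/mol above the separated molecules, in electronic energy at B3LYP/6-31G(d)//B3LYP-D3(BJ)/def2-SVP in the gas phase. The two sides of the step are separated by a reaction energy that comes to -47.8 kcal/mol between the separate, relaxed molecules of the two sides, in electronic energy at B3LYP/6-31G(d)//B3LYP-D3(BJ)/def2-SVP in the gas phase. With B3LYP-D3(BJ)/def2-SVP as the reference, B3LYP/6-31G(d)//B3LYP-D3(BJ)/def2-SVP gives a barrier, counted from the separated molecules, that is 3.9 kcal/mol higher, in electronic energy in the gas phase.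

Two levels remain, each with a functional and a basis set of its own. What does ωB97X-D/6-311+G(d,p) say? The saddle point stands at a barrier that comes to 21.1 kcal/mol above the separated molecules, in electronic energy at ωB97X-D/6-311+G(d,p)//B3LYP-D3(BJ)/def2-SVP in the gas phase. With it goes a reaction energy that comes to -54.0 kcal/mol between the separate, relaxed molecules of the two sides, in electronic energy at ωB97X-D/6-311+G(d,p)//B3LYP-D3(BJ)/def2-SVP in the gas phase. With B3LYP-D3(BJ)/def2-SVP as the reference, ωB97X-D/6-311+G(d,p)//B3LYP-D3(BJ)/def2-SVP gives a barrier, counted from the separated molecules, that is 9.3 kcal/mol higher, in electronic energy in the gas phase.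

Finally, what about ωB97M-V/def2-TZVP? On the same structures you find a barrier that comes to 24.2 kcal/mol above the separated molecules, in electronic energy at ωB97M-V/def2-TZVP//B3LYP-D3(BJ)/def2-SVP in the gas phase. The whole step carries a reaction energy that comes to -51.7 kcal/mol between the separate, relaxed molecules of the two sides, in electronic energy at ωB97M-V/def2-TZVP//B3LYP-D3(BJ)/def2-SVP in the gas phase. With B3LYP-D3(BJ)/def2-SVP as the reference, ωB97M-V/def2-TZVP//B3LYP-D3(BJ)/def2-SVP gives a barrier, counted from the separated molecules, that is 12.4 kcal/mol higher, in electronic energy in the gas phase.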